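Trust the drawing alone for now. At the reactant end of the path there are two molecules, `[CH:3]#[N+:2][O-:1]` and `[CH2:9]=[S:6]`, and each bond in them stands as drawn. In `[CH:3]#[N+:2][O-:1]` the chain runs C3, N2, O1: C3 carries one hydrogen and is drawn with a triple bond to N2, N2 bears a positive formal charge, and O1 bears a negative one. In `[CH2:9]=[S:6]`, C9 is a methylene end with a double bond to S6. The whole change as drawn is `[CH:3]#[N+:2][O-:1].[CH2:9]=[S:6]>>[CH:3]1=[N:2][O:1][CH2:9][S:6]1`. As drawn, from left to right, this step is a 1,3-dipolar cycloaddition of a nitrile oxide to a thiocarbonyl group.

The ring on the right has five members: O1, N2, C3, S6 and C9. Count what the drawing demands. Two bonds form, C3-S6 and O1-C9. S6-C9 drops to a single bond. C3-N2 is drawn triple on the left and double on the right. N2-O1 is drawn single on both sides, and the formal charges on N2 and O1 are gone on the right. The drawing stops there: the cost of all this, and where along the path it falls, are for the calculation to say.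

Two conventions come in here. Unless something else is named, an energy here is an electronic energy at B3LYP-D3(BJ)/def2-SVP in the gas phase, and a barrier is counted from the complex of the two partners. Bond orders are Wiberg bond orders in the IAO basis.

Take the atoms that must become bonded, C3 with S6 and O1 with C9: how far apart are they at the opening of the stretch in which the bonds change? The calculation finds that at 1% of the stretch of the path in which the bonds change the electronic energy at B3LYP-D3(BJ)/def2-SVP in the gas phase is 1.9 kcal/mol above the complex of the two partners, with C3-S6 at 2.84 Å (bond order 0.07), O1-C9 at 2.60 Å (0.08).

Where does the transition state lie? The transition state comes at 32% of the stretch of the path in which the bonds change. How far have the two forming bonds come there, counted in bond order? The two forming bonds have made 23% of their change in bond order at the transition state, on average: by that measure (under 40% early, over 60% late) it is early; where it lies on the way, in per cent of the stretch, is another measure. How high is that transition state? The climb to it amounts to a barrier of 4.9 kcal/mol in electronic energy above the complex of the two partners at B3LYP-D3(BJ)/def2-SVP in the gas phase. Beside that stands a barrier of 6.9 kcal/mol in electronic energy above the complex of the two partners at ωB97M-V/def2-TZVP//B3LYP-D3(BJ)/def2-SVP in the gas phase. Along the path the bonds change in one stage.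

What do C3-S6 and O1-C9 show beyond the transition state? In the computed path, at 76% of the stretch of the path in which the bonds change the electronic energy at B3LYP-D3(BJ)/def2-SVP in the gas phase is 15.8 kcal/mol below the complex of the two partners, with C3-S6 at 2.00 Å (bond order 0.84), O1-C9 at 1.84 Å (0.71). The point at 76% of that stretch is not the path's end: its energy stands 22.4 kcal/mol above the minimum at the product end of the path. For the step as a whole the calculation gives a reaction energy of -38.2 kcal/mol in electronic energy between the minima at the two ends of the path at B3LYP-D3(BJ)/def2-SVP in the gas phase. On the same geometries the more reliable ωB97M-V/def2-TZVP puts this step's reaction energy about 7 kcal/mol lower than B3LYP-D3(BJ)/def2-SVP does, which would make it about -45 kcal/mol.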